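The question is which bonds change in `C1C[N+:6]([O-:4])=[CH:9]C1.CC(=O)[N:5]=[C:2]=O>>CC(=O)[N:5]1[C@@H:9]2CCC[N:6]2[O:4][C:2]1=O`, in what sequence, how high the barrier is and where the step ends.

Partner A is `[O-:4][N+:6]1=[CH:9]CCC1`, which bears O4, N6 and C9, and partner B is `CC(=O)[N:5]=[C:2]=O`, which bears C2 and N5. In partner A, a ring of five atoms, C9 carries one hydrogen and a ring methylene and is double-bonded to N6. N6 is the positively charged ring nitrogen, and it also bears the negatively charged O4. In partner B, N5 carries the acetyl group and is double-bonded to C2, and C2 has a doubly bonded oxygen on its other side.

The step drawn here, read from left to right, is a 1,3-dipolar cycloaddition of a nitrone to an isocyanate.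

Two bonds form: C9-N5 joins the carbon end of partner A to the nitrogen of partner B, and O4-C2 joins the oxygen end of partner A to the central carbon of partner B. C9-N6 drops to a single bond and N5-C2 drops to a single bond in the same step. The drawn product has a new ring of five atoms, fused to the old ring. Three things are open. Which new bond comes on sooner, how far has each come at the transition state, and which partner gives electrons?

The optimised saddle point has 2.42 Å for C9-N5 and 1.70 Å for O4-C2 at the transition state. The closed ring has C9-N5 measuring 1.46 Å at the product end of the path and O4-C2 measuring 1.36 Å.

For the progress of the bonds, by bond order is meant the Wiberg bond order in the IAO basis, by charge the IAO charge, at B3LYP-D3(BJ)/def2-SVP. C9-N5 has made 13% of its change in bond order at the transition state, while O4-C2 has made 51% of its change in bond order. Along the path O4-C2 changes before C9-N5, and the path runs in one stage. On average the two forming bonds stand at 32% of their change in bond order at the transition state, and this is an early transition state. Of the two bonds drawn double in the reactants, the calculated structure has C9-N6 with a bond order of 1.57 at the transition state and N5-C2 with a bond order of 1.50. The nitrogen-oxygen bond of partner A, drawn single on both sides, comes in with O4-N6 with a bond order of 1.09.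

Which way does the charge go? Partner A has given up 0.37 e of charge at the transition state, and partner B has taken up 0.37 e of charge at the transition state. Among the frontier orbitals, the gap from the HOMO of partner B to the LUMO of partner A at B3LYP-D3(BJ)/def2-SVP, 7.6 eV, is larger than the gap from the HOMO of partner A to the LUMO of partner B at B3LYP-D3(BJ)/def2-SVP, 4.4 eV.

Now the energies: here the level is ωB97M-V/def2-TZVP//B3LYP-D3(BJ)/def2-SVP in the gas phase, energies are told in electronic energy and a barrier is measured from the separated molecules, save where something else is named. What does it cost to bend each partner into its shape at the saddle point? The electronic distortion energy of partner A at B3LYP-D3(BJ)/def2-SVP in the gas phase, 9.6 kcal/mol, is smaller than that of partner B, 30.9 kcal/mol. Against this cost stands an electronic interaction energy of -40.4 kcal/mol between the two distorted partners at the transition state at B3LYP-D3(BJ)/def2-SVP in the gas phase.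

How high is the climb? The calculation gives a 0.7 kcal/mol barrier in electronic energy above the separated molecules at ωB97M-V/def2-TZVP//B3LYP-D3(BJ)/def2-SVP in the gas phase. The two partners can also meet in a complex, and from there the step has a 9.8 kcal/mol barrier in electronic energy above the complex of the two partners at ωB97M-V/def2-TZVP//B3LYP-D3(BJ)/def2-SVP in the gas phase.

The step ends at the fused product `CC(=O)N1C(=O)ON2CCC[C@H]21`, with a reaction energy that comes to -39.4 kcal/mol in electronic energy between the separate, relaxed molecules of the two sides at ωB97M-V/def2-TZVP//B3LYP-D3(BJ)/def2-SVP in the gas phase.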